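Take only what the drawing shows: `CC(=O)[N-:6]/[N+:8](C)=[N:9]/C.CC[C:4]#[CH:2]>>CC[C:4]1=[CH:2][N:9](C)[N:8](C)[N:6]1C(C)=O`. N6 carries an acetyl group and a formal negative charge, N8 a methyl group and a formal positive charge, and N9 a methyl group. On the alkyne, C4 carries an ethyl group and C2 a hydrogen. As drawn, from left to right, this step is a 1,3-dipolar cycloaddition of an azimine to an alkyne. Partner A is `C/[N:9]=[N+:8](\C)[N-:6]C(C)=O`, which bears N6, N8 and N9, and partner B is `[CH:2]#[C:4]CC`, which bears C2 and C4.

What must change? Two bonds have to form, N9-C2 and N6-C4, and a five-membered ring closes. N9-N8 drops to a single bond, and the triple bond C2-C4 becomes a double bond.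

What might one guess from the structures alone? The forecaster reasoned that the acetyl group would draw electron density out of N6 and leave it the poorer nucleophile. The forecaster thought that N9 would keep its lone pair and be the better nucleophile. It reasoned that C2 would be the open end and that the ethyl group on C4 would hinder approach. N9-C2 should then be further along than N6-C4 at the transition state, and N6-C4 should be the longer of the two. The forecaster argued that a plain alkyne and a damping acyl group would hold the reaction back, but that the dipole would gain a lot of stabilization on cyclization.

Those are arguments, and a sceptic wants distances. The optimised saddle point has lengths of 2.07 Å for N9-C2 and 2.31 Å for N6-C4 at the transition state. The forecast of 2.20 Å for N9-C2 was 0.13 Å too long, which counts as a hit. Turning to the second distance, the forecast of 2.38 Å for N6-C4 was 0.07 Å too long, which counts as a hit.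

How far has each bond come by then? Here the charges are IAO charges and the bond orders are of Wiberg's kind, in the IAO basis, at B3LYP-D3(BJ)/def2-SVP. The saddle point carries a bond order of 0.37 for N9-C2 at the transition state and a bond order of 0.25 for N6-C4. N9-C2 has made 34% of its change in bond order, and N6-C4 has made 25% of its change in bond order. The blind forecast that N9-C2 would be further along than N6-C4 at the transition state has the numbers leaning in its favour: they put N9-C2 ahead, though not by enough on every measure for a firm call.

Where on the path does this point lie? The two forming bonds have made 29% of their change in bond order on average at the transition state, and the saddle point is early. Is there any sign of a pause along the way? In the calculation, along the path the bonds change in one stage.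

Which partner gives electrons? Partner B has given up 0.03 e of charge at the transition state, and partner A has taken up 0.03 e of charge at the transition state. The orbitals speak to the same question: the gap from the HOMO of partner A to the LUMO of partner B at B3LYP-D3(BJ)/def2-SVP, 7.4 eV, is larger than the gap from the HOMO of partner B to the LUMO of partner A at B3LYP-D3(BJ)/def2-SVP, 5.5 eV.

Any talk of energy needs its convention fixed: barriers are counted from the separated molecules; unless something else is named they are given in electronic energy, in the gas phase, at ωB97M-V/def2-TZVP//B3LYP-D3(BJ)/def2-SVP. What does it cost to bend each partner into shape? On that question, the electronic distortion energy of partner A at B3LYP-D3(BJ)/def2-SVP in the gas phase, 11.9 kcal/mol, is larger than that of partner B, 9.7 kcal/mol. Set against this cost stands an electronic interaction energy of -17.2 kcal/mol between the two distorted partners at the transition state at B3LYP-D3(BJ)/def2-SVP in the gas phase.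

How high is the barrier, then, and how firm is any single figure for it? In the calculation, on the geometries optimised at B3LYP-D3(BJ)/def2-SVP, the saddle point's and those of the minima on both sides, the barrier in electronic energy above the separated molecules in the gas phase comes to 4.3 kcal/mol at B3LYP-D3(BJ)/def2-SVP, 13.0 kcal/mol at B3LYP/6-31G(d), 3.7 kcal/mol at B3LYP-D3(BJ)/6-31G(d), 8.7 kcal/mol at PBE0-D3(BJ)/def2-TZVP and 10.9 kcal/mol at ωB97M-V/def2-TZVP. The blind forecast of 19.5 kcal/mol for the barrier in electronic energy above the separated molecules at ωB97M-V/def2-TZVP//B3LYP-D3(BJ)/def2-SVP in the gas phase was 8.6 kcal/mol too high.

And where does the step end? The closed ring lies at a reaction energy of -64.8 kcal/mol in electronic energy between the separate, relaxed molecules of the two sides at ωB97M-V/def2-TZVP//B3LYP-D3(BJ)/def2-SVP in the gas phase.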